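In `CC(=O)[N-:4][N+:5](C)=[CH2:1].C/[CH:6]=[CH:9]\CC#N>>CC(=O)[N:4]1[N:5](C)[CH2:1][C@@H:9](CC#N)[C@H:6]1C`, the bonds to be made are C1-C9 and N4-C6. Nothing is broken outright: C1-N5 and C9-C6 each drop to a single bond.

As drawn, from left to right, this step is a 1,3-dipolar cycloaddition of an azomethine imine to an alkene.

What does the first molecule bring to these bonds? It is an open chain of three reacting atoms, C1, N5 and N4. C1 is a methylene end, double-bonded to N5. N5 carries the positive formal charge and a methyl group. N4 carries the negative formal charge and an acetyl group.

What does the second molecule bring? It is an alkene with a double bond between C6 and C9. C6 bears a methyl group and one hydrogen; C9 bears a cyanomethyl group and one hydrogen. The two groups stand cis across the double bond.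

Which end meets which? The methylene end of the chain takes the carbon with the cyanomethyl group, and the nitrogen with the acetyl group takes the carbon with the methyl group.

What is new in the product? A five-membered ring, in which neither nitrogen carries a formal charge. C9 and C6 are stereocentres in it, each holding its hydrogen and its group as drawn.

Both barriers start from the separated molecules; B3LYP-D3(BJ)/def2-SVP is the level of geometries, harmonic frequencies and energies alike; the gases are ideal, 1 atm each, 298.15 K; in this class two molecules meet at the saddle point. Zero-point energy, thermal enthalpy and entropy all change on the way up; the first two changes, and minus the temperature times the third, make the electronic barrier a free energy of activation. This step's barrier is 6.3 kcal/mol in electronic energy and 21.7 kcal/mol in free energy: a correction of +15.4 kcal/mol. By itself the entropy term is +14.6 kcal/mol: two molecules that moved freely are one unit at the saddle point, and that motion is now vibration.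

The median of the corrections over 339 counted steps of this class is +15.1 kcal/mol; between +14.2 kcal/mol and +16.0 kcal/mol lie four of five; the step told here lies inside that range. An estimate for a further step of the class: its electronic barrier and 15.1 kcal/mol on top, give or take 0.9 kcal/mol; at least four counted steps in five bear that out. Checked on this step itself: 21.4 kcal/mol from the rule, 21.7 kcal/mol from the calculation, a distance of 0.3 kcal/mol, inside the margin.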